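I begin with what the forecaster could see. It had the two reactants, `C[C:9](C)=[CH2:1]` and `C=[N:4][C:2](N)(O)[OH:5]`, and the two products, `N[C:2](O)=[O:5]` and `C=[N:4][C:9](C)(C)[CH3:1]`. It had the list of bonds that change. It had no energy, no length and no bond order from any calculation.

I read the drawings myself. C1-H5 forms and C9-N4 forms. H5-O5 breaks and N4-C2 breaks. C9-C1 drops to a single bond. C2-O5 rises to a double bond. The reacting atoms are C1, C9, N4, C2, O5 and H5. C9 bears two methyl groups. C2 bears an amino group and a second hydroxyl group beside O5 and N4.

Now the reasoning behind the guesses. The forecaster reasoned that C2 would trade a centre loaded with heteroatoms for a stabilised carbonyl group. It expected the product side to lie below the reactants for that reason. The forecaster thought that positive charge developing on C9 would be well accommodated at a tertiary carbon. It judged that moving a hydrogen from oxygen to carbon should be intrinsically costly. The forecaster weighed several heavy-atom bonds changing against the help from the carbonyl group and the tertiary carbon, and it expected a barrier that one could still surmount. On the hydrogen, it expected H5 to sit closer to O5 than to C1 at the transition state. The forecaster concluded that the transition state would be central.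

The energies are electronic energies at B3LYP-D3/TZVP in the gas phase, each side as the set optimised it, each molecule on its own: the energies and the saddle point come from the RGD1 data set, which assigned the saddle point to this reaction with a trained classifier and reports no path followed from it at a DFT level. Ours are the bond orders (Wiberg, IAO basis) and the IAO charges, at B3LYP-D3(BJ)/def2-SVP on the set's geometries.

I take the hydrogen first. For the new bond to carbon, the optimised saddle point has C1-H5 measuring 1.26 Å at the transition state. The forecast of 1.45 Å for C1-H5 came out 0.19 Å too long. Its partner is the bond to oxygen, and there I find H5-O5 measuring 1.38 Å. On this second length, the forecast of 1.20 Å for H5-O5 came out 0.18 Å too short.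

Next the two bonds at nitrogen. The same structure shows C9-N4 measuring 2.15 Å and N4-C2 measuring 1.52 Å.

How far has each bond come? I go through the shares one by one. For the hydrogen pair: C1-H5 has made 57% of its change in bond order, and H5-O5 has made 62% of its change in bond order. For the nitrogen pair: C9-N4 has made 34% of its change in bond order, and N4-C2 has made 13% of its change in bond order. At the transition state, C9-N4 is less advanced than C1-H5. At the transition state, H5-O5 is further along than N4-C2. The two bonds that only change their order come with a C9-C1 bond order of 1.27 at the transition state and a C2-O5 bond order of 1.18. Over all four: the four forming and breaking bonds have made 41% of their change in bond order on average. That brings me to the look of the saddle point, where the blind forecast that the transition state would be central holds: this is a central transition state.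

The energies remain. This step has a reaction energy that comes to -23.1 kcal/mol. The way back has a reverse barrier above the separate products that comes to 53.6 kcal/mol. In the forward direction the calculation gives a barrier of 30.6 kcal/mol above the separate reactants. As for that height, the blind forecast of 30.0 kcal/mol for the barrier came out 0.6 kcal/mol too low, which counts as a hit.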